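Start with what hangs on the reacting carbons: `CO/[C:8]([CH:1]=[CH2:4])=[CH:3]\CCC/[CH:7]=[CH:9]/F>>CO[C:8]1=[CH:1][CH2:4][C@H:9](F)[C@H:7]2CCC[C@H:3]12`. The methoxy group sits on C8, an inner carbon of the four-carbon unit C4, C1, C8, C3. C4 is a plain methylene end. C3 carries a tether of three methylene groups that runs to C7, and C7 is double-bonded to C9, the carbon with the fluorine. As drawn, from left to right, this step is an intramolecular Diels-Alder reaction. C4-C9 and C3-C7 form as new bonds. C1-C8 rises to a double bond, and C4-C1, C8-C3 and C9-C7 each drop to a single bond. The product has a five-membered ring fused to a six-membered ring, and the methoxy group stays on the double bond of the six-membered ring. This path runs through a saddle point with a trans ring fusion.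

How high should the climb be? The forecaster reasoned that the four-carbon unit would have to adopt its reacting arrangement at a small cost. It reasoned that the short tether would force an off-ideal approach and raise the barrier above that of a free two-partner case. The forecaster expected the methoxy group to lower the barrier modestly and the fluorine to activate only weakly. It also expected the trans approach to cost a bit more than the cis one. The forecaster argued that turning pi bonds into sigma bonds should release a great deal of energy, and that fluorine on a saturated carbon should add to it. It expected the trans-fused framework to take some of that back.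

Now the calculation. What follows is electronic energy at ωB97M-V/def2-TZVP on geometries from B3LYP-D3(BJ)/def2-SVP in the gas phase, with each barrier counted from the reactant at its lowest located minimum, wherever nothing else is named. The step needs a barrier of 30.7 kcal/mol at ωB97M-V/def2-TZVP//B3LYP-D3(BJ)/def2-SVP in the gas phase, in electronic energy, above the reactant at its lowest located minimum. The blind forecast of 28.0 kcal/mol for the barrier in electronic energy above the reactant at its lowest located minimum at ωB97M-V/def2-TZVP//B3LYP-D3(BJ)/def2-SVP in the gas phase turned out 2.7 kcal/mol too low.

The path also has a starting point of its own. Counted from there, the climb comes out as a barrier of 28.4 kcal/mol at ωB97M-V/def2-TZVP//B3LYP-D3(BJ)/def2-SVP in the gas phase, in electronic energy, above the minimum at the reactant end of the path.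

Now keep the geometries and change the method. With the saddle point and the minima on both sides kept as optimised at B3LYP-D3(BJ)/def2-SVP, the barrier in electronic energy above the reactant at its lowest located minimum in the gas phase comes to 25.5 kcal/mol at B3LYP-D3(BJ)/def2-SVP, 29.7 kcal/mol at M06-2X/6-311+G(d,p), 30.8 kcal/mol at M06-2X/def2-TZVP, 31.4 kcal/mol at ωB97X-D/6-311+G(d,p) and 30.7 kcal/mol at ωB97M-V/def2-TZVP. Take the shifts one by one. Set against B3LYP-D3(BJ)/def2-SVP, M06-2X/6-311+G(d,p)//B3LYP-D3(BJ)/def2-SVP raises the barrier, counted from the reactant at its lowest located minimum, by 4.2 kcal/mol; both barriers are in electronic energy in the gas phase. Next, set against B3LYP-D3(BJ)/def2-SVP, M06-2X/def2-TZVP//B3LYP-D3(BJ)/def2-SVP raises the barrier, counted from the reactant at its lowest located minimum, by 5.3 kcal/mol; both barriers are in electronic energy in the gas phase. Then, set against B3LYP-D3(BJ)/def2-SVP, ωB97X-D/6-311+G(d,p)//B3LYP-D3(BJ)/def2-SVP raises the barrier, counted from the reactant at its lowest located minimum, by 5.9 kcal/mol; both barriers are in electronic energy in the gas phase.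

Where does the step lead? The path ends with a -44.9 kcal/mol reaction energy at ωB97M-V/def2-TZVP//B3LYP-D3(BJ)/def2-SVP in the gas phase, in electronic energy, between the minima at the two ends of the path. The same path shows a -40.5 kcal/mol reaction energy at B3LYP-D3(BJ)/def2-SVP in the gas phase, in electronic energy, between the minima at the two ends of the path. The step closes with a -42.5 kcal/mol reaction energy at ωB97M-V/def2-TZVP//B3LYP-D3(BJ)/def2-SVP in the gas phase, in electronic energy, between the reactant and the product, each at its lowest located minimum. The blind forecast of -38.0 kcal/mol for the reaction energy in electronic energy between the reactant and the product, each at its lowest located minimum at ωB97M-V/def2-TZVP//B3LYP-D3(BJ)/def2-SVP in the gas phase turned out 4.5 kcal/mol too high.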